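`C=C/[CH:8]=[N+:2](/C)[O-:9].COC[C:7]#[CH:3]`

A vinyl group and one hydrogen sit on C8 of the nitrone `C=C/[CH:8]=[N+:2](/C)[O-:9]`. C8 is doubly bonded to N2, which carries a methyl group, O9 and the formal positive charge, while O9 carries the formal negative charge. The partner `COC[C:7]#[CH:3]` is a terminal alkyne: C3 bears one hydrogen, and C7, at the other end of the triple bond, bears a methoxymethyl group through its methylene carbon. The three atoms C8, N2 and O9 of the nitrone meet the two alkyne carbons C7 and C3. C8-C7 forms as a new carbon-carbon bond, and O9-C3 forms as a new carbon-oxygen bond. In the same step, C8-N2 drops to a single bond and C7-C3 drops to a double bond. The product `C=C[C@@H:8]1[N:2](C)[O:9][CH:3]=[C:7]1COC` contains a new ring of five atoms and carries no formal charges. In this ring, C8 is a saturated carbon bonded to C7, and O9 links N2 to C3.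
A card (the numbers of one class's reactions, counted together) of this reaction's class rests on 43 reactions that we have computed ourselves; each is, as drawn, a 1,3-dipolar cycloaddition of a nitrone to an alkyne; all of them pair a nitrone with a terminal alkyne; the card takes, of each reaction, the path that bonds the substituted carbon of the alkyne to the carbon end of the dipole. Among the card's reactions the group on the nitrone's carbon and the group on the triple bond change; that is all in which they differ as drawn. At ωB97M-V/def2-TZVP//B3LYP-D3(BJ)/def2-SVP in the gas phase, all energies are electronic; a barrier counts from the separated molecules. The card's barriers: median 9.8 kcal/mol; eight in ten from 7.8 kcal/mol to 16.5 kcal/mol. Estimating each member by the median of all the others gives a mean absolute error of 2.6 kcal/mol, and 53% of the members come out within two kcal/mol. For this reaction the estimate, the median of the other members, is 9.6 kcal/mol. Computed for this reaction itself, the barrier is 13.5 kcal/mol. Held against the range that eight in ten of the card's barriers fill, this barrier lies inside it. The estimate is 3.9 kcal/mol too low; this miss is larger than the card's mean error, 2.6 kcal/mol. At the saddle point, C8-C7: between 2.22 Å and 2.32 Å in eight of ten of the card's reactions, 2.25 Å by the card's estimate, 2.25 Å in the calculation; O9-C3: between 1.95 Å and 2.09 Å in eight of ten of the card's reactions, 2.02 Å by the card's estimate, 1.98 Å in the calculation.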